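The bonds that form and break in this step all lie around a single copper centre: `[CuH:4]<-1<-2(<-[CH:1](Cn3nnn(c3=O)-c3ccc(Cl)cc3)=[CH2:3]2)<-[P](CC[P]1(C(C)C)C(C)C)(C(C)C)C(C)C>>[Cu:4]<-1(<-[P](C(C)C)(C(C)C)CC[P]1(C(C)C)C(C)C)[CH2:3][CH2:1]Cn1c(n(-c2ccc(cc2)Cl)nn1)=O`. In the drawing C1-H4 forms, and Cu4-H4 and Cu4-C1 break. An arrow marks a ligand atom that lends electrons to the metal, and neighbouring carbons with arrows are held side-on as one unit. Read that way, the start carries H4, the alkene C1-C3 and a chelating ligand on Cu4. As drawn, the step is an insertion of an alkene into a copper-hydrogen bond that leaves copper on the end carbon. In the starting complex Cu4 carries bis(diisopropylphosphino)ethane. Its phosphorus atoms form a five-membered ring with Cu4 through an ethane bridge. On the alkene, C3 is the terminal methylene carbon, and C1 bears one hydrogen and a methylene group leading to a five-membered ring that carries a carbonyl and a chlorophenyl group. H4 is the atom in motion: it starts on Cu4 and finishes on C1, while C3 ends with a single bond to Cu4. A neural network potential named OrbMol v2 supplied both energies and geometries; the potential was trained to reproduce ωB97M-V/def2-TZVPD, and geometries and energies carry a correction from a small network, which learned at that level from related steps but from none that leave copper on the end carbon. Several matters stay open in the drawing. Which carbon takes H4, and what settled that? The direction of addition was set by the drawing and not found by the calculation, and the direction that puts Cu4 on C1 is not told here. Could another group of the molecule have reacted instead? No other reactive group of the molecule was examined. Which spin state do the points carry? All three points were treated with paired spins, as a singlet. The geometry comes next. Cu4-H4 is 1.59 Å at the start and 1.61 Å at the saddle. At the start Cu4-C1 is 2.10 Å, at the saddle point 2.09 Å. At the saddle point C1-H4 stands at 1.64 Å. C1-C3 passes from 1.37 Å at the start to 1.42 Å at the transition state. Bond lengths at the end are left out, as too few were checked. The energies follow. Barriers count from the starting form, as gas-phase electronic energy. The step demands a climb of 9.4 kcal/mol to the saddle point. The barrier comes from one starting conformer. The step ends 18.7 kcal/mol below its start, and the profile gives 28.1 kcal/mol for the reverse step. The electronic energies contain no zero-point energy, and a hydrogen moves in this step. The remaining steps of the cycle were not calculated.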